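Let us take this case slowly, and start with what you can read off the drawings. The first partner is `COC(=O)[C:5](C#N)=[N+:4]=[N-:9]`. Look at C5: it carries a methyl ester group and a cyano group, and it is joined by a double bond to N4, which bears a formal positive charge. N4 in turn is joined by a double bond to the terminal N9, which bears the formal negative charge. The second partner is `[CH2:1]=[CH2:2]`, two methylene ends, C1 and C2, with nothing else attached.

Now the product, `COC(=O)[C@@:5]1(C#N)[N:4]=[N:9][CH2:2][CH2:1]1`. What has happened? C5-C1 forms and N9-C2 forms, so a ring closes. In the drawn product C5-N4 drops to a single bond and C1-C2 drops to a single bond. C5 keeps its ester group and its cyano group and has become a stereocentre. At the saddle point the reacting atoms form a ring of five atoms.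

That leaves you with questions the drawings do not settle. Does the path run through an intermediate? Where on the path does the transition state lie? How far has each of the two new bonds come there? And how high is the climb?

Two conventions before we walk. On the electronic side, bond orders are Wiberg bond orders in the IAO basis and charges are IAO charges. For the energies, barriers are counted from the complex of the two partners; unless something else is named they are given in electronic energy, in the gas phase, at B3LYP-D3(BJ)/def2-SVP.

Begin with the overall form of the path: the path runs in one stage. Now stand on the reactant side and look at the two gaps, from C5 to C1 and from N9 to C2. In the calculation, 23% into the stretch of the path in which the bonds change, the electronic energy at B3LYP-D3(BJ)/def2-SVP in the gas phase stands at 16.1 kcal/mol above the complex of the two partners; C5-C1 is 2.45 Å long (bond order 0.14), N9-C2 is 2.31 Å long (0.17).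

Where is the top? According to the computed path, the transition state lies at 44% of the stretch of the path in which the bonds change. Is that on the reactant side of the bond changes or on the product side? Here judged by how far the bond changes have come, the transition state is early. And which of the two new bonds has come further at that point? The bond orders say that at the transition state, N9-C2 and C5-C1 are about equally far along.

How high is it, then? The path's own summit corresponds to a 20.1 kcal/mol barrier in electronic energy above the complex of the two partners at B3LYP-D3(BJ)/def2-SVP in the gas phase. A single-point energy on the same geometry yields a 23.2 kcal/mol barrier in electronic energy above the complex of the two partners at ωB97M-V/def2-TZVP//B3LYP-D3(BJ)/def2-SVP in the gas phase.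

Beyond the top, keep your eye on the same two contacts and ask where each passes the midpoint of its change. For the carbon-carbon contact, C5-C1 is half changed at 55% of the stretch of the path in which the bonds change. For the nitrogen-carbon contact, N9-C2 is half changed at 51% of that stretch.

Finally go to the product end of the stretch and look at the closed ring and its two new bonds, where 99% into the stretch of the path in which the bonds change, the electronic energy at B3LYP-D3(BJ)/def2-SVP in the gas phase stands at 14.0 kcal/mol below the complex of the two partners; C5-C1 is 1.65 Å long (bond order 0.91), N9-C2 is 1.56 Å long (0.95).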